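Take the drawing as it stands: `C1[N:7](CCC[C@H]1/C=C\c1ccccc1)CC(=O)Nc1ccccc1.C[CH2:3][Br:5]>>C[CH2:3][N@@+:7]1(CC(=O)Nc2ccccc2)CCC[C@@H](/C=C\c2ccccc2)C1.[Br-:5]`. N7 is a ring nitrogen with three bonds to carbon. One of those carbons is a methylene joined to an amide carbonyl, and the amide nitrogen bears a phenyl ring. The ring of the substrate has six atoms, one of them nitrogen, and the ring carbon next but one to that nitrogen carries an alkene that ends in a second phenyl ring. On the other partner, C3 is a methylene carrying a methyl group and Br5. Right of the arrow, N7 holds four carbons and a formal positive charge, and Br5 stands alone as bromide. So N7-C3 forms and C3-Br5 breaks.

The step is a displacement of halide from an alkyl halide by a tertiary amine.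

That drawing leaves three questions open. How long are the two reacting bonds at the transition state? Which partner gives up electrons there? What is the barrier?

For scale, the calculation finds C3-Br5 of length 1.96 Å at the path's reactant end and N7-C3 at 1.52 Å at the product end. The two reacting bonds measure 2.08 Å for N7-C3 and 2.47 Å for C3-Br5 in the transition state.

Lengths alone give only part of the picture of these two bonds. For how far each has changed, charges and Wiberg bond orders stem from GFN2-xTB. The optimised structure carries an N7-C3 bond order of 0.29 in the transition state beside a C3-Br5 bond order of 0.58.

Now the electrons, and the direction in which charge moves between the two molecules. The substrate has given up charge at the saddle point, and the bromoethane has taken up charge at the saddle point.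

That leaves the height of the step.

The neural network potential OrbMol v2 supplied the geometries and energies.

For this last question, the scale is gas-phase electronic energy, from the partners' complex, where nothing else is named. The step comes out with a barrier of 29.7 kcal/mol in the calculation. The barrier is that of a single starting conformer. The potential stands in for ωB97M-V/def2-TZVPD.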